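Begin at the reactant end of the path, where every bond stands as drawn on the left of this scheme: `C[N-:9][N+:3]#[C:8]C(F)(F)F.CC(=O)OC[C:1]#[C:2]C>>CC(=O)OC[c:1]1[c:8](C(F)(F)F)[n:3][n:9](C)[c:2]1C`. As drawn, from left to right, this step is a 1,3-dipolar cycloaddition of a nitrile imine to an alkyne.

Take the left partner, `C[N-:9][N+:3]#[C:8]C(F)(F)F`, atom by atom. A methyl group sits on N9, which carries the formal negative charge. N9 is joined to N3, which carries the formal positive charge. N3 is tied by a triple bond to C8, and C8 bears the trifluoromethyl group. The right partner, `C[C:2]#[C:1]COC(C)=O`, has its triple bond between C1 and C2. C1 bears a methylene group that links to the ester group, and C2 bears a methyl group.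

Now read the right side of the scheme. C1, C8, N3, N9 and C2 make up a ring of five atoms, and the formal charges are gone. Two bonds form, C8-C1 and N9-C2. The drawing fixes the way round: the carbon with the trifluoromethyl group sits next to the carbon with the ester arm, and the methyl group on C2 sits next to the methyl group on N9. C8-N3 and C1-C2, both triple on the left, are ring bonds on the right.

For the numbers to come, barriers are counted from the complex of the two partners; unless something else is named they are given in electronic energy, in the gas phase, at B3LYP-D3(BJ)/def2-SVP. Likewise, the bond orders are of Wiberg's kind, in the IAO basis. The atoms to watch are C8 and C1 on one side of the new ring, N9 and C2 on the other.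

Where does the transition state lie? The transition state comes at 20% of the stretch of the path in which the bonds change. How far have the two forming bonds come there? The two forming bonds have made 15% of their change in bond order at the transition state, on average: by that measure (under 40% early, over 60% late) it is early; where it lies on the way, in per cent of the stretch, is another measure. How high is the climb for the synthetic chemist weighing up this step? The calculation gives a barrier of 13.2 kcal/mol in electronic energy above the complex of the two partners at B3LYP-D3(BJ)/def2-SVP in the gas phase. Beside it stands a barrier of 15.2 kcal/mol in electronic energy above the complex of the two partners at ωB97M-V/def2-TZVP//B3LYP-D3(BJ)/def2-SVP in the gas phase. The path has a single stage.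

The bonds to read are C8-C1 and N9-C2. 20% into the stretch of the path in which the bonds change, the electronic energy at B3LYP-D3(BJ)/def2-SVP in the gas phase stands at 13.2 kcal/mol above the complex of the two partners; C8-C1 is 2.35 Å long (bond order 0.21), N9-C2 is 2.48 Å long (0.17).

Stay with C8-C1 and N9-C2 at the close of the stretch. 100% into that stretch the energy stands at -81.1 kcal/mol; C8-C1 is 1.47 Å long (bond order 1.23), N9-C2 is 1.42 Å long (1.19). The point at 100% of that stretch is not the path's end: its energy stands 25.6 kcal/mol above the minimum at the product end of the path. The whole path comes to a reaction energy of -106.7 kcal/mol in electronic energy between the minima at the two ends of the path at B3LYP-D3(BJ)/def2-SVP in the gas phase.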